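In `COC(=O)[CH2:7][CH2:2][O:6][CH:5]=[O:9]>>COC(=O)[CH:7]=[CH2:2].[O:6]=[CH:5][OH:9]`, a methyl ester group sits on the reacting carbon C7, which bears H7 and one further hydrogen, and the neighbouring methylene carbon C2 carries O6, the single-bonded oxygen of a formate group. As drawn, from left to right, this step is an ester pyrolysis (syn elimination of an acid from a carboxylic or carbonic ester). On the left stands one molecule, the ester `COC(=O)[CH2:7][CH2:2][O:6][CH:5]=[O:9]`, whose chain runs from the methyl ester group through C7 and C2 to O6 and on to the formyl carbon C5 with its carbonyl oxygen O9. On the right stand two molecules: methyl acrylate, `[CH2:2]=[CH:7]C(=O)OC`, and formic acid, `[O:6]=[CH:5][OH:9]`. H7 passes from C7 to O9, where the new bond H7-O9 forms. H7-C7 breaks, and C2-O6 breaks. C7-C2 rises to a double bond. O6-C5 rises to a double bond, and C5-O9 drops to a single bond. O9 is the hydroxyl oxygen of the acid, and O6 is its carbonyl oxygen. Both levels are run on one set of geometries, from B3LYP-D3(BJ)/def2-SVP; all energies are electronic energies in the gas phase; by reaction energy is meant the difference between the separate, relaxed molecules of the two sides. This step's reaction energy reads 14.7 kcal/mol at B3LYP/def2-SVP and 19.5 kcal/mol at B3LYP-D3(BJ)/def2-SVP: the reaction energy shifts by +4.8 kcal/mol. Within the class, over 220 counted steps, the same change of level shifts the reaction energy by +4.8 kcal/mol in the median, by +3.9 kcal/mol to +6.5 kcal/mol in eight of ten; this step is among those counted and lies inside that span. As to a further step of the class, the class's rule gives that step's reaction energy at B3LYP-D3(BJ)/def2-SVP as the one at B3LYP/def2-SVP plus 4.8 kcal/mol, usually to within 1.7 kcal/mol, as far as that span reaches from the median; what the margin covers is the shift's spread among the counted steps, not the error of either level. On this step 14.7 kcal/mol plus 4.8 kcal/mol gives 19.5 kcal/mol, which is the value computed at B3LYP-D3(BJ)/def2-SVP to the tenth.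

How often such an estimate holds was counted on some computed cases of the class; for further cases it may hold less often.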